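Bonds to make and break, from the drawing: `C/[CH:5]=[CH:3]/[CH:9]=[CH2:6].N#C/[CH:8]=[CH:7]/Cl>>C[C@H:5]1[CH:3]=[CH:9][CH2:6][C@H:7](Cl)[C@H:8]1C#N`. The step drawn here, read from left to right, is a Diels-Alder reaction. Two bonds form, C6-C7 and C5-C8, and no bond breaks outright. On the left, the diene is an open chain of five carbons: a methyl group on C5, C5 double to C3, C3 single to C9, C9 double to C6, and C6 a methylene end. The methyl group and C9 are drawn trans across C3-C5. The dienophile is a two-carbon alkene, C7 double to C8, with chlorine on C7 and the cyano group on C8, those two drawn trans across C7-C8. C7 and C8 carry one hydrogen each. On the right stands a single molecule, a cyclohexene with a ring of six carbons in the order C5, C3, C9, C6, C7, C8. The unsubstituted end of the diene, C6, is bonded to the chlorine-bearing C7, and the methyl-bearing C5 to the cyano-bearing C8. C3-C5, C6-C9 and C7-C8 each drop to a single bond. C9-C3 rises to a double bond, the one double bond of the ring. C5, C7 and C8 are all drawn as stereocentres in the product. The energies are electronic, in the gas phase; reaction energies are differences between the separate, relaxed molecules of the two sides; the geometries come from B3LYP-D3(BJ)/def2-SVP and stay the same at both levels. This step's reaction energy is -35.2 kcal/mol at B3LYP/def2-SVP and -45.6 kcal/mol at B3LYP-D3(BJ)/def2-SVP; the shift is -10.4 kcal/mol. In this class, with 4,069 steps counted, the same change of level shifts the reaction energy by -9.3 kcal/mol in the median, by -11.3 kcal/mol to -7.7 kcal/mol in eight of ten; among those counted, this step lies inside that span. On a further step of the class, its reaction energy at B3LYP/def2-SVP less 9.3 kcal/mol stands for the one at B3LYP-D3(BJ)/def2-SVP, give or take 2.0 kcal/mol, that span's farthest reach from its median; the margin is on the shift between the two levels alone, not on how accurate either level is. This step by the rule: -35.2 kcal/mol less 9.3 kcal/mol comes to -44.5 kcal/mol; the value computed at B3LYP-D3(BJ)/def2-SVP is -45.6 kcal/mol, a gap of 1.1 kcal/mol, inside the margin.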